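Student: What sits at the reacting atoms of this step, and which bonds change between them?

Tutor: Start from the drawing, `C/[N:5]=[CH:4]/[CH-:6][N+:3]#[C:1]C1CCC1>>C[n:5]1[cH:4][cH:6][n:3][c:1]1C1CCC1`. The step drawn here, read from left to right, is a ring closure of a C-imidoyl nitrile ylide to an imidazole. N5 carries a methyl group and is double-bonded to C4, a carbon with one hydrogen. C1 carries a cyclobutyl group and is triple-bonded to N3, which has a formal positive charge. C6 has one hydrogen and a formal negative charge, and it links C4 to N3. The atoms N5, C4, C6, N3 and C1 make up an open chain in the reactant, with N5 and C1 as its two ends. One new bond is needed: C1-N5 forms, and it joins those ends into a five-membered ring. Drawn with localised bonds, the imidazole has C4-N5 as a single bond, C6-C4 as a double bond and C1-N3 as a double bond. The product carries no formal charges.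

The barriers told here are electronic energies, all at B3LYP-D3(BJ)/def2-SVP; barriers are heights above the reactant at its lowest located minimum; no structure was relaxed in a solvent model: each such model acts on the gas-phase geometries as they are. The barrier of this step is 2.1 kcal/mol in the gas phase, 2.8 kcal/mol in a conductor-like polarizable continuum model of acetonitrile; that makes a shift of +0.7 kcal/mol. Taking the 77 counted steps of the class together, the same change of medium shifts the barrier by +0.9 kcal/mol in the median, and by +0.5 kcal/mol to +1.3 kcal/mol in eight of ten; this step, itself counted, lies within that span. When a further step of the class is taken up, the barrier in the conductor-like model of acetonitrile is estimated as the one in the gas phase plus 0.9 kcal/mol, in most cases within 0.4 kcal/mol (so far does the span reach from its median); the margin takes up the spread of the shift: how near a continuum model comes to a real solvent is another matter. With this step's own numbers the rule reads 2.1 kcal/mol plus 0.9 kcal/mol, or 3.0 kcal/mol, and the calculation in the conductor-like model of acetonitrile has 2.8 kcal/mol; the two lie 0.2 kcal/mol apart, inside the margin; without the 0.9 kcal/mol of the rule the gap is 0.7 kcal/mol.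

How often such an estimate holds was counted on some computed cases of the class; for further cases it may hold less often.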